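Which bonds change in the step `C/C(=N\O)[C@@H:5]1[O:6][CH2:2]1>>C/C(=N\O)[C-:5]=[O+:6][CH3:2]`, and how large is its barrier? In the reactant `C/C(=N\O)[C@H:5]1[CH2:2][O:6]1`, C5 carries the hydrogen H5 and the oxime carbon, whose other substituent is a methyl group, and C5 is a stereocentre. C5 shares a three-membered ring with O6 and the methylene carbon C2, which bears two hydrogens. In this step a carbon-hydrogen bond forms, a carbon-carbon bond breaks, a carbon-hydrogen bond breaks and a carbon-oxygen single bond becomes a double bond; the steps of its class, steps that start from one molecule, taken from two public data sets and computed anew, all share this pattern of bonds between the same elements. In the steps of one class the same bonds change and the same ones share an atom; the members have at most 10 non-hydrogen atoms. The reactant is an oxirane with one substituent, the oxime group on C5, and C2 is its methylene end. The C5-H5 bond breaks and the C2-H5 bond forms. The C5-C2 bond breaks as well, and that opens the three-membered ring of the reactant. The C5-O6 bond rises to a double bond. At the saddle point three of the four named atoms form a ring, and the other labelled atom lies outside it. The product `[CH3:2][O+:6]=[C-:5]/C(C)=N/O` is an open chain: C2 is now a methyl group on O6, O6 bears a formal positive charge, and C5, with its formal negative charge, is bonded to the oxime carbon and O6 alone. The two barriers told here count from the minimum at the reactant end of the path; in this class one molecule passes through the saddle point; all at B3LYP-D3(BJ)/def2-SVP in the gas phase, the geometries and harmonic frequencies too. No vibration is ever at rest; what all of them keep at absolute zero is the zero-point energy, and its change enters the barrier. In electronic energy the barrier is 78.4 kcal/mol, with zero-point energy 74.7 kcal/mol: this step's correction comes to -3.7 kcal/mol. 199 steps of the class are counted: their median correction is -4.3 kcal/mol, and four of five run from -5.3 kcal/mol to -3.2 kcal/mol; this step's correction lies inside that range. On a further step of the class take 4.3 kcal/mol off the electronic barrier and keep a margin of 1.1 kcal/mol: that held in at least four of five counted steps. 78.4 kcal/mol less 4.3 kcal/mol leaves 74.1 kcal/mol; computed: 74.7 kcal/mol; the gap, 0.6 kcal/mol, lies inside the margin.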